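`Fc1cccc([C:5]([CH2:1][O:7][CH:4]=[CH2:3])=[CH2:6])c1`

Six atoms make up the ring in which the bonds change: C1, C5, C6, C3, C4 and O7, with O7 joined back to C1, and at the transition state this ring is a chair. The starting material is `C=COCC(=C)c1cccc(F)c1`, or with its atoms numbered, `Fc1cccc([C:5]([CH2:1][O:7][CH:4]=[CH2:3])=[CH2:6])c1`. Walk along its open chain from one end. C3 is a methylene end, double-bonded to C4. C4 carries one hydrogen and is bonded to the ether oxygen, O7. O7 is bonded to C1, a methylene group, and C1 is bonded to C5. C5 is double-bonded to C6, the second methylene end. Every reacting carbon but C5 carries only hydrogen. C5 carries a benzene ring with a fluorine meta to the point of attachment.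

The two ends of the chain are the atoms that meet. C3-C6 forms, a new carbon-carbon bond, and O7-C1 breaks, which cuts the ether. The remaining bonds of the ring change their order: C4-O7 rises to a double bond, C1-C5 rises to a double bond, C3-C4 drops to a single bond, and C5-C6 drops to a single bond.

The product is `C=C(CCC=O)c1cccc(F)c1`, numbered `Fc1cccc([C:5](=[CH2:1])[CH2:6][CH2:3][CH:4]=[O:7])c1`, an isomer of the starting material. The ether oxygen is now the oxygen of an aldehyde: O7 is double-bonded to C4, which keeps its hydrogen. From C4 the chain runs through C3 and C6, now two methylene groups side by side, to C5. C1 is still a methylene group, but it is now the end of an alkene on C5. The fluorinated benzene ring stays on C5, with its fluorine in the same place, so the product holds an aldehyde at one end of the chain and an aryl-bearing alkene at the other.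

This reaction's class has a card, which rests on 55 reactions of our own computing; each is, as drawn, a Claisen-type [3,3]-sigmatropic rearrangement of an allyl vinyl or allyl aryl ether, sulfide or amine, and has a path that joins its two ends; all of them are computed here along the path that passes through a chair-shaped saddle point, and start from a 5-substituted allyl vinyl ether. A barrier counts from the minimum at the reactant end of the path; all energies are electronic, at ωB97M-V/def2-TZVP//B3LYP-D3(BJ)/def2-SVP in the gas phase. From 26.8 kcal/mol to 32.8 kcal/mol run the middle eight tenths of the card's barriers; the median of all is 30.3 kcal/mol. Tried on its own members, each left out in turn, the median of the others misses the calculated barrier by 1.9 kcal/mol on the mean; 62% of these estimates lie within two kcal/mol. Left out in its turn, this reaction is given 30.4 kcal/mol. Calculated, the barrier is 29.2 kcal/mol. Against the card's middle eight tenths this barrier lies inside the span. The estimate missed by 1.2 kcal/mol, too high; that is smaller than the card's mean error of 1.9 kcal/mol. At the saddle point, C3-C6: between 2.24 Å and 2.38 Å in eight of ten of the card's reactions, 2.33 Å by the card's estimate, 2.32 Å in the calculation; O7-C1: between 1.82 Å and 1.93 Å in eight of ten of the card's reactions, 1.90 Å by the card's estimate, 1.90 Å in the calculation. Judged by how far the bond changes have come, the transition state is central.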